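What is the barrier of the step `C[C:7]([O:1][C@@H:2](c1ccc(C#N)cc1)[CH:8]=[CH2:3])=[CH2:9]>>C[C:7](=[O:1])[CH2:9][CH2:3]/[CH:8]=[CH:2]\c1ccc(C#N)cc1`, and which number does "the barrier" stand for? C2 carries a benzene ring with a cyano group para to it, and it is bonded to O1 and to C8. C8 bears the terminal methylene C3. O1 is also bonded to C7, which carries a methyl group and the terminal methylene C9.

As drawn, from left to right, this step is a Claisen-type [3,3]-sigmatropic rearrangement of an allyl vinyl or allyl aryl ether, sulfide or amine.

Bond C9-C3 forms and O1-C2 breaks in the same step. C7-O1 rises to a double bond and C2-C8 gains double-bond character, while C9-C7 and C8-C3 each drop to a single bond. At the transition state the reacting atoms form a ring of six atoms, a chair.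

From the structures alone, the aryl ring on C2 should stabilise the charge and radical character developing there. The forecaster reasoned that this would bring the barrier below that of the same step in an unsubstituted aliphatic case. The cyano group should weaken that donation somewhat. The forecaster expected the ketone to ease the bond-forming end slightly. The cis product would place the aryl group pseudoaxial, and that should cost a little in return. For the overall energy change, the forecaster reasoned that a new carbon-carbon sigma bond and a carbonyl would more than repay a lost carbon-oxygen sigma bond and a lost carbon-carbon pi bond. Conjugation of the new alkene with the arene should help further, and the cis geometry should give some of that back.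

Turning to numbers, energies are given in electronic energy at ωB97M-V/def2-TZVP//B3LYP-D3(BJ)/def2-SVP in the gas phase and a barrier is counted from the reactant at its lowest located minimum, unless something else is named. The calculation assigns the step a barrier that comes to 32.3 kcal/mol above the reactant at its lowest located minimum, in electronic energy at ωB97M-V/def2-TZVP//B3LYP-D3(BJ)/def2-SVP in the gas phase. The blind forecast of 27.0 kcal/mol for the barrier in electronic energy above the reactant at its lowest located minimum at ωB97M-V/def2-TZVP//B3LYP-D3(BJ)/def2-SVP in the gas phase lies 5.3 kcal/mol under the calculated value.

Now the kinds of energy, one after another. The first correction yields a barrier that comes to 31.3 kcal/mol above the reactant at its lowest located minimum, in electronic energy with zero-point energy at ωB97M-V/def2-TZVP//B3LYP-D3(BJ)/def2-SVP in the gas phase. Thermal terms then give a barrier that comes to 30.9 kcal/mol above the reactant at its lowest located minimum, in enthalpy at ωB97M-V/def2-TZVP//B3LYP-D3(BJ)/def2-SVP in the gas phase. The next rung of the ladder is a barrier that comes to 32.6 kcal/mol above the reactant at its lowest located minimum, in free energy (harmonic, 1 atm) at ωB97M-V/def2-TZVP//B3LYP-D3(BJ)/def2-SVP in the gas phase. Changing the treatment of the vibrations gives a barrier that comes to 32.0 kcal/mol above the reactant at its lowest located minimum, in free energy (low modes after Grimme, 1 atm) at ωB97M-V/def2-TZVP//B3LYP-D3(BJ)/def2-SVP in the gas phase.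

The standard state of a free energy for dissolved species is the reference concentration that every species is taken to have. With that reference, the two treatments give a barrier that comes to 32.6 kcal/mol above the reactant at its lowest located minimum, in free energy (harmonic, 1 M) at ωB97M-V/def2-TZVP//B3LYP-D3(BJ)/def2-SVP in the gas phase and a barrier that comes to 32.0 kcal/mol above the reactant at its lowest located minimum, in free energy (low modes after Grimme, 1 M) at ωB97M-V/def2-TZVP//B3LYP-D3(BJ)/def2-SVP in the gas phase.

The starting point of the count is a choice as well. The path itself begins at a structure of its own. Counted from there, the step has a barrier that comes to 24.3 kcal/mol above the minimum at the reactant end of the path, in electronic energy at ωB97M-V/def2-TZVP//B3LYP-D3(BJ)/def2-SVP in the gas phase.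

Now to where the step leads. The step has a reaction energy that comes to -28.2 kcal/mol between the minima at the two ends of the path, in electronic energy at ωB97M-V/def2-TZVP//B3LYP-D3(BJ)/def2-SVP in the gas phase. It also has a reaction energy that comes to -28.2 kcal/mol between the minima at the two ends of the path, in electronic energy at B3LYP-D3(BJ)/def2-SVP in the gas phase. Last comes a reaction energy that comes to -20.9 kcal/mol between the reactant and the product, each at its lowest located minimum, in electronic energy at ωB97M-V/def2-TZVP//B3LYP-D3(BJ)/def2-SVP in the gas phase. The blind forecast of -22.0 kcal/mol for the reaction energy in electronic energy between the reactant and the product, each at its lowest located minimum at ωB97M-V/def2-TZVP//B3LYP-D3(BJ)/def2-SVP in the gas phase lies 1.1 kcal/mol under the calculated value and counts as a hit.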